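`N[C:9](N)=[N:8]C[CH:3]=[O:6]`

Let us start with the bonds, label by label. C3-N8 forms and C9-O6 forms. C3-O6, drawn double in the aldehyde, drops to a single bond, and C9-N8, drawn double in the guanidine unit, drops to a single bond as well. The whole change, with labels, is `N[C:9](N)=[N:8]C[CH:3]=[O:6]>>N[C:9]1(N)[O:6][C@H:3]2C[N:8]21`.

We read the reactant `N[C:9](N)=[N:8]C[CH:3]=[O:6]` from one end to the other. C9 carries two amino groups and its double bond to N8. N8 is joined to a methylene carbon, and that carbon is joined to C3, the aldehyde carbon, which holds O6. When N8 bonds to C3, these two atoms and the methylene carbon make a three-membered ring. When O6 bonds to C9, the atoms C9, O6, C3 and N8 make a four-membered ring. The two rings share the edge between C3 and N8, and that is the bicycle we draw as `N[C:9]1(N)[O:6][C@H:3]2C[N:8]21`. At the transition state the reacting atoms form a ring of four atoms: C3, O6, C9 and N8.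

So much for the drawing. Now we write our questions on the board. Do the two new bonds change at once or one after the other? Where on the path does the transition state lie? How high is the climb?

Two conventions are needed for what comes next. For the bonds, by bond order is meant the Wiberg bond order in the IAO basis, by charge the IAO charge. For the energies, the level is B3LYP-D3(BJ)/def2-SVP in the gas phase and the energies are given in electronic energy, unless something else is named; a barrier is counted from the minimum at the reactant end of the path.

We enter the path at the reactant end and look at the two pairs of atoms that have to meet, N8 with C3 and O6 with C9. In the calculation, 1% into the stretch of the path in which the bonds change, the electronic energy at B3LYP-D3(BJ)/def2-SVP in the gas phase stands at 20.7 kcal/mol above the minimum at the reactant end of the path; C3-N8 is 2.13 Å long (bond order 0.13), C9-O6 is 2.65 Å long (0.02).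

Now we walk on toward the top and keep our eyes on the same two distances, and on the energy beside them. Where is the saddle point? The computed path says that the transition state lies at 70% of the stretch of the path in which the bonds change. We take a point close to that place and look at the ring of reacting atoms again: 74% into the stretch of the path in which the bonds change, the electronic energy at B3LYP-D3(BJ)/def2-SVP in the gas phase stands at 54.2 kcal/mol above the minimum at the reactant end of the path; C3-N8 is 1.51 Å long (bond order 0.85), C9-O6 is 1.88 Å long (0.43).

That leaves the question of sequence, which we put to the path as a whole. Along the path C3-N8 changes before C9-O6.

What remains is the height. The saddle point of this path stands for a barrier of 54.4 kcal/mol in electronic energy above the minimum at the reactant end of the path at B3LYP-D3(BJ)/def2-SVP in the gas phase. On the same geometries, the second level of theory gives a barrier of 50.6 kcal/mol in electronic energy above the minimum at the reactant end of the path at ωB97M-V/def2-TZVP//B3LYP-D3(BJ)/def2-SVP in the gas phase.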